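`CC(=O)O/[CH:5]=[CH:7]/[CH:2]=[CH:3]/C.O=C(C(F)(F)F)[CH:6]=[CH2:8]`

On seeing the structures, the forecaster thought of a cycloaddition of a four-carbon unit carrying an acetoxy group with an alkene carrying a trifluoroacetyl group. The forecaster reasoned that the ester oxygen on C5 would push electron density into the four-carbon unit. It reasoned that the trifluoroacetyl group on C6 would pull density out of the alkene. Such a pairing was expected to make the two new bonds unequal at the saddle point. The forecaster assumed that the weight of the frontier orbital of the first molecule would be greatest at C5 (mistakenly, since a donor on C5 favours the far end C3), and that the weight on the alkene would be greatest at the methylene end C8. The contact of C5 with C8 should therefore be the tighter one, while the contact of C3 with C6 should remain open. For the barrier, the forecaster argued that the push and pull would make the climb easier, but that the cost of bringing two molecules together would keep the free energy of activation from becoming small. The forecaster judged that a saddle point with one bond well on its way and the other scarcely started would count as early.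

The drawn structures fix the bookkeeping. In the labelled reaction `CC(=O)O/[CH:5]=[CH:7]/[CH:2]=[CH:3]/C.O=C(C(F)(F)F)[CH:6]=[CH2:8]>>CC(=O)O[C@@H:5]1[CH:7]=[CH:2][C@H:3](C)[C@H:6](C(=O)C(F)(F)F)[CH2:8]1`, partner A is `C/[CH:3]=[CH:2]/[CH:7]=[CH:5]/OC(C)=O`, which bears C2, C3, C5 and C7, and partner B is `[CH2:8]=[CH:6]C(=O)C(F)(F)F`, which bears C6 and C8. The bonds C3-C6 and C5-C8 form, and a six-membered carbocycle results. C3-C2 drops to a single bond, C7-C5 drops to a single bond, and C6-C8 drops to a single bond, whereas C2-C7 rises to a double bond. C5 carries the acetoxy group and C3 the methyl group, and in the product C6, next to C3, carries the trifluoroacetyl group. The reacting atoms form a ring of six atoms at the transition state, in the endo arrangement, with the trifluoroacetyl carbonyl group s-cis to the C6-C8 double bond.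

The geometry of the saddle point comes next. The optimised structure has C3-C6 at 2.66 Å at the transition state. For this contact, the forecast of 2.65 Å for C3-C6 came out 0.01 Å too short, which counts as a hit. The other contact appears as C5-C8 at 1.99 Å. The forecast of 2.05 Å for C5-C8 came out 0.06 Å too long, which counts as a hit. At the far end of the path the same two bonds stand as C3-C6 at 1.58 Å at the product end of the path and C5-C8 at 1.54 Å.

How much bonding do these distances carry? A convention is needed for that question: the bond orders are of Wiberg's kind, in the IAO basis and the charges are IAO charges, at B3LYP-D3(BJ)/def2-SVP. Within the new ring, the bond order of C3-C6 at the transition state, 0.18, is smaller than that of C5-C8, 0.50. The bonds of the old pi framework show C3-C2 with a bond order of 1.55 at the transition state, C7-C5 with a bond order of 1.36 and C6-C8 with a bond order of 1.39, and the central bond shows C2-C7 with a bond order of 1.36. Counted as progress, C3-C6 has made 18% of its change in bond order, and C5-C8 has made 49% of its change in bond order. The calculation also finds that the two forming bonds have made 33% of their change in bond order on average. Concerning the position of the saddle point along the path, the blind forecast that the transition state would be early holds: the saddle point is early.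

Electrons move between the two molecules as well: partner A has given up 0.21 e of charge at the transition state. The frontier orbitals give the background, because the gap from the HOMO of partner A to the LUMO of partner B at B3LYP-D3(BJ)/def2-SVP, 3.3 eV, is smaller than the gap from the HOMO of partner B to the LUMO of partner A at B3LYP-D3(BJ)/def2-SVP, 7.0 eV.

What remains is the height of the climb. The convention for energies is this: unless something else is named, an energy here is a free energy (low modes after Grimme, 1 atm) at ωB97M-V/def2-TZVP on geometries from B3LYP-D3(BJ)/def2-SVP in the gas phase, and a barrier is counted from the separated molecules. Bending the two molecules into their shapes at the saddle point has a price, and the electronic distortion energy of partner B at B3LYP-D3(BJ)/def2-SVP in the gas phase, 11.9 kcal/mol, is smaller than that of partner A, 18.4 kcal/mol. Against this cost stands an electronic interaction energy of -27.3 kcal/mol between the two distorted partners at the transition state at B3LYP-D3(BJ)/def2-SVP in the gas phase. The climb itself comes out as a barrier in free energy (low modes after Grimme, 1 atm) above the separated molecules at ωB97M-V/def2-TZVP//B3LYP-D3(BJ)/def2-SVP in the gas phase that comes to 27.9 kcal/mol. Against that value, the blind forecast of 22.0 kcal/mol for the barrier in free energy (low modes after Grimme, 1 atm) above the separated molecules at ωB97M-V/def2-TZVP//B3LYP-D3(BJ)/def2-SVP in the gas phase came out 5.9 kcal/mol too low.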